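Start at the reactant end of the path, with a small molecule that carries two oxygen functions side by side, `CC(O)([CH2:3][OH:7])[C:2](=[O:8])O`. One central carbon holds a methyl group, a hydroxyl group and two further carbons. C2 is the carbon of the carboxylic acid group: it has a hydroxyl group and a double bond to O8. C3 is the carbon of the primary alcohol group: it holds H3, a second hydrogen and O7, and O7 holds H7. The step drawn out with its labels is `CC(O)([C:2](O)=[O:8])[CH2:3][OH:7]>>CC(O)([CH:2](O)[OH:8])[CH:3]=[O:7]`.

Read across the arrow and two hydrogens change partners. H3 leaves C3 and ends on C2. H7 leaves O7 and ends on O8. The new bonds are C2-H3 and O8-H7, while C3-H3 and O7-H7 are lost. C3-O7 rises to a double bond and C2-O8 drops to a single bond. The product `CC(O)([CH:3]=[O:7])[CH:2](O)[OH:8]` has an aldehyde group at C3, and C2 now carries two hydroxyl groups and the former H3. In the calculation the reacting atoms form a ring of six atoms at the transition state: C2, H3, C3, O7, H7 and O8.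

Now to the calculation. What follows is electronic energy at B3LYP-D3(BJ)/def2-SVP in the gas phase wherever nothing else is named, with each barrier counted from the minimum at the reactant end of the path. Bond orders are Wiberg bond orders in the IAO basis.

The two hydrogens to watch are H3 on C3 and H7 on O7. 3% into the stretch of the path in which the bonds change, the electronic energy at B3LYP-D3(BJ)/def2-SVP in the gas phase stands at 12.5 kcal/mol above the minimum at the reactant end of the path; C2-H3 is 2.18 Å long (bond order 0.01), O8-H7 is 1.62 Å long (0.12), C3-H3 is 1.12 Å long (0.92), O7-H7 is 0.97 Å long (0.74).

Where does the transition state lie? The transition state comes at 58% of the stretch of the path in which the bonds change.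

How far have C2-H3, O8-H7, C3-H3 and O7-H7 come by then? The four forming and breaking bonds have made 63% of their change in bond order at the transition state, on average: by that measure (under 40% early, over 60% late) it is late; where it lies on the way, in per cent of the stretch, is another measure.

What do those same bonds look like at that spot? 58% into the stretch of the path in which the bonds change, the electronic energy at B3LYP-D3(BJ)/def2-SVP in the gas phase stands at 64.9 kcal/mol above the minimum at the reactant end of the path; C2-H3 is 1.58 Å long (bond order 0.37), O8-H7 is 1.04 Å long (0.65), C3-H3 is 1.48 Å long (0.45), O7-H7 is 1.55 Å long (0.20).

How high is the climb for this double hydrogen shift? The calculation gives a barrier in electronic energy above the minimum at the reactant end of the path at B3LYP-D3(BJ)/def2-SVP in the gas phase that comes to 64.9 kcal/mol. Right beside it stands a barrier in electronic energy above the minimum at the reactant end of the path at ωB97M-V/def2-TZVP//B3LYP-D3(BJ)/def2-SVP in the gas phase that comes to 68.1 kcal/mol.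

Do the bonds change together or one after the other? Along the path O7-H7 changes before C3-H3, and along the path C2-H3 lags behind O8-H7. For the two bonds to H7, along the path O8-H7 and O7-H7 change together. The path has a single stage.

Now look again at H3 near C2 and at H7 near O8. 96% into the stretch of the path in which the bonds change, the electronic energy at B3LYP-D3(BJ)/def2-SVP in the gas phase stands at 43.9 kcal/mol above the minimum at the reactant end of the path; C2-H3 is 1.14 Å long (bond order 0.85), O8-H7 is 0.97 Å long (0.77), C3-H3 is 1.94 Å long (0.05), O7-H7 is 1.73 Å long (0.09). At 96% of that stretch the path is not yet at its end: the energy there lies 23.7 kcal/mol above the minimum at the product end of the path. The step as a whole carries a reaction energy of 20.2 kcal/mol in electronic energy between the minima at the two ends of the path at B3LYP-D3(BJ)/def2-SVP in the gas phase.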